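How does this molecule come apart into two, and what barrier does the step carry: `[H]/N=[CH:5]\[C:8](N)=[C:6](\O)[O:2]C>>[H]/N=[CH:5]\[O:2]C.N[C:8]#[C:6]O`?

C5-O2 has to be made, and C8-C5 and C6-O2 have to be broken. The bonds that change in this step: a carbon-oxygen bond forms, a carbon-carbon bond breaks, a carbon-oxygen bond breaks and a carbon-carbon double bond becomes a triple bond; the members of its class, steps that start from one molecule, drawn from a public data set and recomputed here, share this pattern. In the steps of one class the same bonds change and the same ones share an atom; the members have at most 10 non-hydrogen atoms.

Take the reactant, `[H]/N=[CH:5]\[C:8](N)=[C:6](\O)[O:2]C`, which is an open chain with no ring as drawn. Its carbon-carbon double bond joins C6 and C8. C8 bears an amino group and C5, while C6 bears a hydroxyl group and O2. O2 is the oxygen of a methoxy group, joined to C6 and to its methyl carbon. C5 is an imine carbon: it holds one hydrogen and a double bond to a nitrogen, and that nitrogen has a hydrogen of its own. C5, C8, C6 and O2 make up a connected chain of four atoms, with C5 and O2 at its two ends, and these are the reacting atoms. At the saddle point they form a ring of four atoms.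

The step gives two molecules. In `[H]/N=[CH:5]\[O:2]C`, the new C5-O2 bond gives C5 a methoxy group beside its hydrogen and its imine nitrogen. In `N[C:8]#[C:6]O`, C6 and C8 share a triple bond, with the hydroxyl group on C6 and the amino group on C8.

The two barriers told here count from the minimum at the reactant end of the path; in this class one molecule passes through the saddle point; all at B3LYP-D3(BJ)/def2-SVP in the gas phase, the geometries and harmonic frequencies too. The energy that vibrations keep at absolute zero, the zero-point energy, differs between starting point and saddle point: that difference is added to the electronic barrier. For this step the calculation gives 88.8 kcal/mol in electronic energy and 86.0 kcal/mol with zero-point energy: its correction is -2.8 kcal/mol. 78 of this class's steps give a median correction of -3.4 kcal/mol; their middle four fifths span -4.2 kcal/mol to -2.4 kcal/mol; the step told here lies inside that range. With 3.4 kcal/mol taken off, the electronic barrier met the barrier with zero-point energy within 1.0 kcal/mol in at least four of five counted steps; the same serves for a further step of the class. Here: 85.4 kcal/mol with the median correction, 86.0 kcal/mol by the calculation: 0.6 kcal/mol apart, inside the margin.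

How often such an estimate holds was counted on some computed cases of the class; for further cases it may hold less often.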